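`Cc1cc[n:3][c:2]([N:6]=[N+:5]=[N-:8])c1`

Read as drawn, the reaction places an azide group on C2 of a pyridine ring, directly beside the ring nitrogen N3: `Cc1cc[n:3][c:2]([N:6]=[N+:5]=[N-:8])c1>>Cc1cc[n:3]2[c:2](c1)[n:6][n:5][n:8]2`. As drawn, from left to right, this step is an azide-tetrazole ring closure.

The reactant is a pyridine with two substituents. The azide group is bound to C2 through N6, and its chain runs from N6 through N5 to the terminal atom N8. The drawing gives N5 a formal positive charge and N8 a formal negative charge, with a double bond on either side of N5. The second substituent is a methyl group on the ring carbon opposite N3, and one unsubstituted ring carbon separates that position from C2. C2 carries no hydrogen: its three neighbours are N3, N6 and that unsubstituted ring carbon. N3 bears neither a substituent nor a hydrogen; it has two ring neighbours and a lone pair.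

Counted from N3, the atoms C2, N6, N5 and N8 complete an open path of five atoms, with N3 and N8 at its two ends. N3-N8 forms, so this path closes to a ring. C2-N6 gains double-bond character, and N5-N6 loses double-bond character. No bond breaks, and nothing enters or leaves, so the two species are isomers. The product `Cc1cc[n:3]2[n:8][n:5][n:6][c:2]2c1` has a new five-membered ring of N3, C2, N6, N5 and N8, and it shares N3 and C2 with the six-membered ring. N3 now bears three ring bonds, one of them to N8, and the product is drawn with no formal charges.

On geometries from B3LYP-D3(BJ)/def2-SVP throughout: electronic energies in the gas phase, with barriers from the reactant at its lowest located minimum. From B3LYP-D3(BJ)/def2-SVP to B3LYP-D3(BJ)/def2-TZVP this step's barrier goes from 20.3 kcal/mol to 20.2 kcal/mol: by -0.1 kcal/mol. The 355 steps of its class computed alike show -0.1 kcal/mol in the median for that change, eight of ten between -0.5 kcal/mol and +0.7 kcal/mol: this step lies inside that span. Between B3LYP-D3(BJ)/def2-SVP and B3LYP-D3(BJ)/def2-TZVP the class's median move is small, -0.1 kcal/mol: on a next step of this class computed alike it is the allowance that counts: 0.8 kcal/mol around the barrier at B3LYP-D3(BJ)/def2-SVP with the median added, as in eight of ten or more of these steps. Held against this step: the sum, 20.2 kcal/mol, lies 0.0 kcal/mol from the barrier at B3LYP-D3(BJ)/def2-TZVP, 20.2 kcal/mol: inside the allowance.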